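Which groups sit on or next to the reacting atoms in `C/[N+:4]([O-:1])=[CH:2]/C#N.FC(F)(F)[C:6]#[CH:3]>>C[N:4]1[O:1][CH:3]=[C:6](C(F)(F)F)[C@@H:2]1C#N`?

As drawn, from left to right, this step is a 1,3-dipolar cycloaddition of a nitrone to an alkyne.

In the nitrone, N4 carries a methyl group and a formal positive charge. O1 is bonded to N4 alone and carries a formal negative charge. C2 is joined to N4 by a double bond and bears one hydrogen and a cyano group, whose carbon stands next to C2. In the alkyne, a triple bond joins C6 and C3. C6 bears the trifluoromethyl group, and C3 bears one hydrogen.

Which atoms of the two molecules become bonded to each other? The drawing pairs the carbon with the cyano group, C2, with the carbon with the trifluoromethyl group, C6. It pairs the oxygen O1 with the hydrogen-bearing alkyne carbon C3. Two bonds form: C2-C6 and O1-C3.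

What becomes of the multiple bonds of the two molecules? C2-N4 drops to a single bond, and C6-C3 drops to a double bond. As drawn, every pair of atoms bonded in the two molecules is still bonded in the product, N4 and O1 among them.

What do the reacting atoms make up at the saddle point? There C2, C6, C3, O1 and N4 form a ring of five atoms.

What is new in the product? `C[N:4]1[O:1][CH:3]=[C:6](C(F)(F)F)[C@@H:2]1C#N` holds a five-membered ring of one oxygen, one nitrogen and three carbon atoms, with its double bond between C3 and C6. N4 and O1 carry no formal charge, and C2 is drawn as a stereocentre.

B3LYP-D3(BJ)/def2-SVP, gas phase, for energies, geometries and harmonic frequencies alike; in this class two molecules meet at the saddle point, and both barriers count from the separated molecules. Added here is the change in zero-point energy, the energy that a molecule's vibrations keep even at absolute zero. In electronic energy 6.1 kcal/mol, with zero-point energy 7.1 kcal/mol: this reaction's correction comes to +1.0 kcal/mol. In the 203 reactions counted for this class the median correction is +1.1 kcal/mol, four in five from +0.8 kcal/mol to +1.4 kcal/mol. What to try on a further reaction of the class: add 1.1 kcal/mol, allow a margin of 0.3 kcal/mol; at least four cases in five stayed inside that. 6.1 kcal/mol plus 1.1 kcal/mol makes 7.2 kcal/mol; computed: 7.1 kcal/mol; the gap, 0.1 kcal/mol, lies inside the margin.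

How often such an estimate holds was counted on some computed cases of the class; for further cases it may hold less often.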